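On the left of `CCOc1cc[c:3]([O:6][CH2:7]/[CH:2]=[CH:10]/C)[cH:8][cH:9]1>>CCOC1=[CH:9][C@H:8]([C@H:10](C)[CH:2]=[CH2:7])[C:3](=[O:6])C=C1`, C3 is a ring carbon carrying O6, and C8 is the ring carbon next to it, with a hydrogen on it and C9 as its other ring neighbour. The ethoxy group stands on the ring carbon opposite C3. O6 leads through the methylene carbon C7 to C2, which is double-bonded to C10, and C10 carries a methyl group.

On the right, C8 still has its hydrogen and now also carries C10. C10 keeps its methyl group and has the vinyl unit C2 and C7 on it. O6 sits on C3 as a carbonyl oxygen.

So C8-C10 forms and O6-C7 breaks. C3-O6 rises to a double bond, and so does C7-C2. C2-C10 drops to a single bond, and so does C8-C3.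

The step drawn here, read from left to right, is a Claisen-type [3,3]-sigmatropic rearrangement of an allyl vinyl or allyl aryl ether, sulfide or amine.

The saddle point was optimised at B3LYP-D3(BJ)/def2-SVP in gas phase, and the minima on both sides at that same level. There C3, O6, C7, C2, C10 and C8 form a six-membered ring, lying roughly as in the boat form of cyclohexane. Every other level here is a single point on those structures.

Open points for these notes: how high is the barrier at each level, what reaction energy goes with each, and how far does each single point shift the barrier?

Convention: read every energy as electronic energy at B3LYP-D3(BJ)/def2-SVP in the gas phase unless the sentence names something else, and every barrier as measured from the reactant at its lowest located minimum.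

The geometry's own level gives a 35.5 kcal/mol barrier at B3LYP-D3(BJ)/def2-SVP in the gas phase, in electronic energy, above the reactant at its lowest located minimum. The first single point gives a 45.5 kcal/mol barrier at M06-2X/6-31G(d)//B3LYP-D3(BJ)/def2-SVP in the gas phase, in electronic energy, above the reactant at its lowest located minimum. The second, with the other basis set, gives a 42.4 kcal/mol barrier at M06-2X/6-311+G(d,p)//B3LYP-D3(BJ)/def2-SVP in the gas phase, in electronic energy, above the reactant at its lowest located minimum.

Now the reaction itself, in the same sequence. The calculation has a reaction energy of 10.8 kcal/mol at B3LYP-D3(BJ)/def2-SVP in the gas phase, in electronic energy, between the reactant and the product, each at its lowest located minimum. The first single point has a reaction energy of 12.0 kcal/mol at M06-2X/6-31G(d)//B3LYP-D3(BJ)/def2-SVP in the gas phase, in electronic energy, between the reactant and the product, each at its lowest located minimum. The second has a reaction energy of 9.5 kcal/mol at M06-2X/6-311+G(d,p)//B3LYP-D3(BJ)/def2-SVP in the gas phase, in electronic energy, between the reactant and the product, each at its lowest located minimum.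

Back to the barrier, for the shifts against the geometry's own level. For the first single point, in electronic energy in the gas phase, the change from B3LYP-D3(BJ)/def2-SVP to M06-2X/6-31G(d)//B3LYP-D3(BJ)/def2-SVP raises the barrier, counted from the reactant at its lowest located minimum, by 10.0 kcal/mol. For the second, in electronic energy in the gas phase, the change from B3LYP-D3(BJ)/def2-SVP to M06-2X/6-311+G(d,p)//B3LYP-D3(BJ)/def2-SVP raises the barrier, counted from the reactant at its lowest located minimum, by 6.9 kcal/mol.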